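`C[C:5]([CH:7]=[CH2:3])=[CH2:2].C[N:1]=[O:9]>>C[C:5]1=[CH:7][CH2:3][N:1](C)[O:9][CH2:2]1`

`CO[C:5]([CH:7]=[CH2:3])=[CH2:2].C[N:1]=[O:9]>>CO[C:5]1=[CH:7][CH2:3][N:1](C)[O:9][CH2:2]1`

As drawn, from left to right, either reaction is a hetero-Diels-Alder reaction of a diene with a heterodienophile.

One change separates the two: the methyl group on C5 in the methyl member is a methoxy group on C5 in the methoxy member. The rest is identical. The diene of the methyl member is isoprene, and the diene of the methoxy member has the same chain of C2, C5, C7 and C3. The partner in both is nitrosomethane, with a methyl group on N1 and a double bond from N1 to O9. Two bonds form: C3-N1 forms and C2-O9 forms. No bond breaks. C5-C2 drops to a single bond, C3-C7 drops to a single bond, N1-O9 drops to a single bond, and C7-C5 rises to a double bond. C5 forms no new bond itself; it stands directly next to C2, a reacting atom. Each product is a ring of six atoms, running C5, C7, C3, N1, O9, C2, with a methyl group on N1 and the changed group on C5.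

Both levels use one set of geometries, optimised at B3LYP-D3(BJ)/def2-SVP; a barrier means, for both members, the height above the separated molecules; the numbers compared are electronic energies in the gas phase; no lower barrier is named where the two lie within 1.0 kcal/mol. The members are compared by their exo transition states, and the endo ones are left out.

At B3LYP-D3(BJ)/def2-SVP the calculation gives 12.1 kcal/mol for the methyl member and 13.4 kcal/mol for the methoxy member: the methyl member has the lower barrier, by 1.3 kcal/mol.

For the methyl member the barrier at B3LYP-D3(BJ)/def2-TZVP is 16.2 kcal/mol, for the methoxy member it is 17.4 kcal/mol: the two lie 1.2 kcal/mol apart, and the methyl member has the lower barrier.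

With the change of level the methyl member's barrier moves by +4.1 kcal/mol and the methoxy member's by +4.0 kcal/mol; the gap, the methoxy member's barrier less the methyl member's, goes from +1.3 kcal/mol to +1.2 kcal/mol: a move of 0.1 kcal/mol.

Taking the counted pairs of the class together, 509 pairs of 516 reactions, the median size of a barrier's move is 3.8 kcal/mol, that of a gap's move 0.3 kcal/mol; 0.9 kcal/mol or less is the move of eight gaps in ten; of the 357 pairs whose gap is called at B3LYP-D3(BJ)/def2-SVP, the order at B3LYP-D3(BJ)/def2-TZVP is the same in 334, the reverse in 1 and too close to call in 22; the count takes in this pair too.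

If a further pair of this class is in question, the gap at B3LYP-D3(BJ)/def2-TZVP is estimated as the gap at B3LYP-D3(BJ)/def2-SVP, plus or minus 0.9 kcal/mol in eight cases of ten; a barrier by itself moves by 3.8 kcal/mol in the median, at least twice as far as a gap (0.3 kcal/mol); how true either level is lies outside these numbers.

For this pair the gap's move is 0.1 kcal/mol: within the 0.9 kcal/mol that covers eight cases of ten; the order of the two holds, with the methyl member the lower at B3LYP-D3(BJ)/def2-SVP as at B3LYP-D3(BJ)/def2-TZVP.

How often such an estimate holds was counted on some computed cases of the class; for further cases it may hold less often.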